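`CC(C)/[CH:3]=[S+:9]/[O-:4].Brc1ccc([C:7]#[CH:5])cc1`

Five atoms make up the ring in which the bonds change: C3, S9, O4, C5 and C7. The reaction as drawn is `CC(C)/[CH:3]=[S+:9]/[O-:4].Brc1ccc([C:7]#[CH:5])cc1>>CC(C)[C@@H:3]1[S:9][O:4][CH:5]=[C:7]1c1ccc(Br)cc1`. On the left, C3 carries an isopropyl group and one hydrogen and stands doubly bonded to S9. S9 holds a formal positive charge and is also bonded to O4, which holds a formal negative charge. The second partner is a terminal alkyne: C5 bears one hydrogen, C7 bears a benzene ring with a bromine atom opposite the point of attachment, and a triple bond joins the two. The step drawn here, read from left to right, is a 1,3-dipolar cycloaddition of a sulfine (a thiocarbonyl oxide) to an alkyne.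

Reading across the arrow, two bonds form: C3-C7 and O4-C5. The new ring runs from C3 through S9, O4, C5 and C7 and back to C3. C3-S9, a double bond on the left, drops to a single bond in the drawn product. C7-C5, a triple bond on the left, is a double bond on the right. S9 and O4 stay bonded to each other, both formal charges are gone from the drawn product, and C3 now carries four different groups.

Two conventions hold from here on. Barriers are counted from the complex of the two partners; unless something else is named they are given in electronic energy, in the gas phase, at B3LYP-D3(BJ)/def2-SVP. The bond orders are of Wiberg's kind, in the IAO basis.

The atom pairs to watch are C3 with C7 and O4 with C5. What lengths and bond orders do C3-C7 and O4-C5 show at a point on the climb? 26% into the stretch of the path in which the bonds change, the electronic energy at B3LYP-D3(BJ)/def2-SVP in the gas phase stands at 16.3 kcal/mol above the complex of the two partners; C3-C7 is 2.49 Å long (bond order 0.16), O4-C5 is 2.08 Å long (0.25).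

In the ring, S9 stands between C3 and O4, and C7 stands between C3 and C5. Where on this stretch does the transition state lie? The transition state lies at 37% of the stretch of the path in which the bonds change.

What lengths and bond orders do the two forming bonds have at that point? 37% into the stretch of the path in which the bonds change, the electronic energy at B3LYP-D3(BJ)/def2-SVP in the gas phase stands at 18.0 kcal/mol above the complex of the two partners; C3-C7 is 2.39 Å long (bond order 0.27), O4-C5 is 1.95 Å long (0.40). Judged by how far the bond changes have come, the transition state is early. Along the path the bonds change in one stage.

How high is the barrier of this step? The calculation gives a barrier of 18.0 kcal/mol in electronic energy above the complex of the two partners at B3LYP-D3(BJ)/def2-SVP in the gas phase. Beside it stands a barrier of 26.8 kcal/mol in electronic energy above the complex of the two partners at ωB97M-V/def2-TZVP//B3LYP-D3(BJ)/def2-SVP in the gas phase.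

At a point beyond the transition state, what lengths and bond orders do C3-C7 and O4-C5 show? 99% into the stretch of the path in which the bonds change, the electronic energy at B3LYP-D3(BJ)/def2-SVP in the gas phase stands at 37.4 kcal/mol below the complex of the two partners; C3-C7 is 1.60 Å long (bond order 0.94), O4-C5 is 1.38 Å long (1.05). At 99% of that stretch the path is not yet at its end: the energy there lies 20.2 kcal/mol above the minimum at the product end of the path. The step as drawn has a -57.6 kcal/mol reaction energy in electronic energy between the minima at the two ends of the path at B3LYP-D3(BJ)/def2-SVP in the gas phase. Oxidised sulfur needs a larger basis than def2-SVP. With the geometries unchanged, a better level, ωB97M-V/def2-TZVP, gives this step a reaction energy of -46.8 kcal/mol.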